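`C[N:9]=[N+:2]=[N-:5].C1COC(C[C:4]#[CH:3])O1`

Which groups sit on or next to the reacting atoms? On the left you have a methyl group on N9 of the azide `C[N:9]=[N+:2]=[N-:5]`. Beside it stands the alkyne `C1COC(C[C:4]#[CH:3])O1`, with a hydrogen on C3 and a methylene on C4, and that methylene leads to the acetal carbon of a dioxolane ring. The product as drawn is `C[n:9]1[n:2][n:5][cH:3][c:4]1CC1OCCO1`.

The step drawn here, read from left to right, is a 1,3-dipolar cycloaddition of an azide to an alkyne.

Now take the azide's chain of three nitrogens: N9, then N2 with a formal plus charge, then N5 with a formal minus charge. Which atoms join up? Two bonds form, N9-C4 and N5-C3. You should note the pairing: the nitrogen bearing the methyl group bonds to the alkyne carbon bearing the methylene, and the end nitrogen bonds to the end carbon. What do you get on the right? A five-membered triazole ring, drawn with no formal charges. The methyl group and the methylene now stand on neighbouring ring atoms.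

No structure was relaxed in a solvent model: each such model acts on the gas-phase geometries as they are; barriers are heights above the separated molecules; one level serves throughout, B3LYP-D3(BJ)/def2-SVP, and the energies are electronic. For this step a barrier of 12.0 kcal/mol in the gas phase stands beside one of 14.9 kcal/mol in a conductor-like polarizable continuum model of acetonitrile, a shift of +2.9 kcal/mol with the change of medium. With 486 steps of this class counted, the shift of the barrier has +2.0 kcal/mol as its median and +1.0 kcal/mol to +3.1 kcal/mol as the span of eight in ten; this step belongs to those counted and lies within that span. Should a further step of the class come up, the barrier in the gas phase plus 2.0 kcal/mol serves as the estimate of the one in the conductor-like model of acetonitrile, plus or minus 1.1 kcal/mol, the farthest that the span runs from its median; the margin is as wide as the shift scatters in the class and says nothing of a model's accuracy; the margin of this class is larger than half of its median shift (1.1 kcal/mol against 2.0 kcal/mol): in eight of ten counted steps the barrier shifts the same way, by +1.0 kcal/mol at one end and +3.1 kcal/mol at the other. With this step's own numbers the rule reads 12.0 kcal/mol plus 2.0 kcal/mol, or 14.0 kcal/mol; the barrier computed in the conductor-like model of acetonitrile is 14.9 kcal/mol, so that 0.9 kcal/mol lies between the two, inside the margin; the barrier in the gas phase, left as it is, lies 2.9 kcal/mol from the value computed in the conductor-like model of acetonitrile. With the geometries unchanged, a better level, ωB97M-V/def2-TZVP, gives this step a gas-phase barrier of 19.1 kcal/mol.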